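`C1O[C@H]1[CH2:5][OH:6]`

What happens to the barrier for losing molecular hydrogen from a primary alcohol when the group on C5 is an oxiran-2-yl ring in one case and a 2-cyanoethyl chain in the other?

Let us begin with the structures as drawn. The first alcohol is `OC[C@H]1CO1`, and its reaction is `C1O[C@H]1[CH2:5][OH:6]>>[H][H].C1O[C@H]1[CH:5]=[O:6]`. The second alcohol is `N#CCCCO`, and its reaction is `N#CCC[CH2:5][OH:6]>>[H][H].N#CCC[CH:5]=[O:6]`. In both, C5 carries H5 and O6, and O6 carries H6. C5-H5 and O6-H6 break, H6-H5 forms, and O6-C5 gains double-bond character. At the transition state the reacting atoms form a ring of four atoms.

The one change stands directly on C5, an atom that loses a bond. In the oxiran-2-yl member, C5 is joined to a carbon of a three-membered ring. The ring oxygen is bonded to that same ring carbon. In the 2-cyanoethyl member, two methylene carbons separate C5 from the cyano group.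

The forecaster expected the cyano group to be close to a spectator. The forecaster reasoned that H6 would make a contact with the ring oxygen at the oxiran-2-yl reactant minimum and would have to give it up at the transition state. It also expected the ring oxygen to pull electron density from C5 and make the developing carbonyl less comfortable. The forecaster concluded that the 2-cyanoethyl member would have the lower barrier and put a figure on the gap.

Unless something else is named, an energy here is an electronic energy at ωB97M-V/def2-TZVP on geometries from B3LYP-D3(BJ)/def2-SVP in the gas phase, and a barrier is counted from the minimum at the reactant end of the path. On the order of the two barriers, the blind forecast that the 2-cyanoethyl member would have the lower barrier holds: the barrier in electronic energy above the minimum at the reactant end of the path at ωB97M-V/def2-TZVP//B3LYP-D3(BJ)/def2-SVP in the gas phase for the 2-cyanoethyl member, 90.3 kcal/mol, is lower than that for the oxiran-2-yl member, 94.1 kcal/mol. The blind forecast of 2.0 kcal/mol for the gap by which the 2-cyanoethyl member would lie below the other, both barriers taken in electronic energy above the minimum at the reactant end of the path at ωB97M-V/def2-TZVP//B3LYP-D3(BJ)/def2-SVP in the gas phase, came out 1.8 kcal/mol too small, which counts as a hit. In the calculation, the barrier in electronic energy above the minimum at the reactant end of the path at ωB97M-V/def2-TZVP//B3LYP-D3(BJ)/def2-SVP in the gas phase of the oxiran-2-yl member lies 3.8 kcal/mol above that of the 2-cyanoethyl member.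

Now to the transition states. By bond order is meant the Wiberg bond order in the IAO basis, by charge the IAO charge, at B3LYP-D3(BJ)/def2-SVP. The group stands on C5. The next bond to ask about is C5-H5, set against H6-H5. At the transition state of the oxiran-2-yl member, C5-H5 is further along than H6-H5, and C5-H5 is further along than H6-H5 at the transition state of the 2-cyanoethyl member. Then comes the bond on the oxygen, O6-H6. At the transition state of the oxiran-2-yl member, O6-H6 is further along than H6-H5, and at the transition state of the 2-cyanoethyl member, O6-H6 is further along than H6-H5.

Turning to the overall progress and the charges, the two members are about the same in the mean share of their change in bond order that the three forming and breaking bonds have made, the charge on H5, the charge on C5, the charge on O6, the charge on H6 and the synchronicity, all at the transition state. As for the position along the path, the transition state is central in both members.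

Where does each step end? The reaction energy in electronic energy between the minima at the two ends of the path at ωB97M-V/def2-TZVP//B3LYP-D3(BJ)/def2-SVP in the gas phase for the oxiran-2-yl member, 28.3 kcal/mol, is higher than that for the 2-cyanoethyl member, 24.4 kcal/mol.

The functional that supplied the geometries has its own pair of barriers. The oxiran-2-yl member has a barrier for the oxiran-2-yl member of 92.3 kcal/mol in electronic energy above the minimum at the reactant end of the path at B3LYP-D3(BJ)/def2-SVP in the gas phase. The 2-cyanoethyl member comes to a barrier for the 2-cyanoethyl member of 87.9 kcal/mol in electronic energy above the minimum at the reactant end of the path at B3LYP-D3(BJ)/def2-SVP in the gas phase.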